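`COC(=O)[N-:8][N+:9](C)=[CH2:5].CC[C:6]#[CH:1]`

Notes to self on the swap at C6. The ethyl member as drawn: `COC(=O)[N-:8][N+:9](C)=[CH2:5].CC[C:6]#[CH:1]>>CC[C:6]1=[CH:1][N:8](C(=O)OC)[N:9](C)[CH2:5]1`. One molecule is `[CH2:5]=[N+:9](C)[N-:8]C(=O)OC`, with the methylene end C5 and the two nitrogens; the other is `[CH:1]#[C:6]CC`, with the triple bond. N8 carries the ester group, N9 carries a methyl group, C5 carries two hydrogens and C1 carries one. C6 carries the ethyl group. In the trifluoromethyl member the second molecule is `C#CC(F)(F)F` instead, and the rest of the drawing stays as it is.

Two bonds form, C5-C6 and N8-C1. The C5-N9 double bond drops to a single bond, and C6-C1 is drawn triple in the reactant and double in the product. The product `CCC1=CN(C(=O)OC)N(C)C1` holds a five-membered ring.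

So the varied group sits directly on an atom that gains a bond: C6 is one end of C5-C6. C1, the other carbon of the triple bond, is its neighbour, which puts the group one atom away from N8-C1.

Open questions. What does the swap do to the barrier? Does anything change at C5-C6, the bond on the changed carbon? And at N8-C1? Where does each member end up?

For the energies, what follows is electronic energy at ωB97M-V/def2-TZVP on geometries from B3LYP-D3(BJ)/def2-SVP in the gas phase, with each barrier counted from the separated molecules, wherever nothing else is named. On the barrier, the calculation finds that from the trifluoromethyl member to the ethyl member the barrier in electronic energy above the separated molecules at ωB97M-V/def2-TZVP//B3LYP-D3(BJ)/def2-SVP in the gas phase goes up by 7.9 kcal/mol, from 0.4 kcal/mol to 8.3 kcal/mol. For comparison, the barrier in electronic energy above the separated molecules at B3LYP-D3(BJ)/def2-SVP in the gas phase for the trifluoromethyl member, -4.5 kcal/mol, is lower than that for the ethyl member, 3.2 kcal/mol.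

Now the transition states, one bond at a time. The changed group stands on C6, and the bond to ask about next is C5-C6. In the optimised structures, C5-C6 at the transition state of the trifluoromethyl member, 2.40 Å, is longer than that bond at the transition state of the ethyl member, 2.30 Å. At the other new bond, N8-C1 at the transition state of the trifluoromethyl member, 2.20 Å, is shorter than that bond at the transition state of the ethyl member, 2.25 Å.

How far has each bond come in terms of bond order? The bond orders are of Wiberg's kind, in the IAO basis, at B3LYP-D3(BJ)/def2-SVP. For C5-C6, the share of its change in bond order that C5-C6 has made at the transition state of the trifluoromethyl member, 21%, is smaller than that at the transition state of the ethyl member, 28%. For N8-C1, the share of its change in bond order that N8-C1 has made at the transition state of the trifluoromethyl member, 22%, and that at the transition state of the ethyl member, 22%, are about the same. Inside the trifluoromethyl member, N8-C1 and C5-C6 are about equally far along at the transition state of the trifluoromethyl member. Across the pair, the transition state is early in both members.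

Where does the step end? Both products hold the ring, with the varied group still on its carbon. For the two ends of the path, the reaction energy in electronic energy between the separate, relaxed molecules of the two sides at ωB97M-V/def2-TZVP//B3LYP-D3(BJ)/def2-SVP in the gas phase for the trifluoromethyl member, -75.3 kcal/mol, is lower than that for the ethyl member, -66.1 kcal/mol.

Does the C5-C6 distance at the transition state go along with the barrier here?

In this pair the lower barrier in electronic energy above the separated molecules at ωB97M-V/def2-TZVP//B3LYP-D3(BJ)/def2-SVP in the gas phase goes with the longer C5-C6 distance at the transition state.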